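`CCO[C@]1(C)C[C@H:5]2[CH:6]=[N:9][C@:4]1(C)[N:2]=[N:1]2`

C4 carries a methyl group, and its neighbour in the carbon bridge is a quaternary carbon that bears an ethoxy group and a second methyl group. C5 carries one hydrogen, and its neighbour in that bridge is a methylene carbon, which joins it to the same quaternary carbon. C6 also carries one hydrogen, while N1, N2 and N9 carry no substituent. The reactant, `CCO[C@]1(C)C[C@H:5]2[CH:6]=[N:9][C@:4]1(C)[N:2]=[N:1]2`, is a bicycle with C4 and C5 as its bridgeheads. Three bridges of two atoms each join these bridgeheads: the doubly bonded pair N2 and N1, the doubly bonded pair N9 and C6, and the quaternary carbon with the methylene carbon. Each of the three rings in this skeleton has six members. In the reactant, C4 is bonded to N2, N9, its methyl carbon and the quaternary carbon, and C5 is bonded to N1, C6, its hydrogen and the methylene carbon.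

The reaction is `CCO[C@]1(C)C[C@H:5]2[CH:6]=[N:9][C@:4]1(C)[N:2]=[N:1]2>>CCO[C@]1(C)C[CH:5]=[CH:6][N:9]=[C:4]1C.[N:1]#[N:2]`. Two bonds break in it: C4-N2 breaks and N1-C5 breaks, so the nitrogen bridge leaves the skeleton. In the departing fragment, N2-N1 rises to a triple bond, and this fragment is dinitrogen, `N#N`. In the part that stays, C4-N9 rises to a double bond, C6-N9 drops to a single bond, and C5-C6 rises to a double bond.

The remaining product, `CCO[C@]1(C)C[CH:5]=[CH:6][N:9]=[C:4]1C`, is a six-membered ring that holds one nitrogen atom. Its ring atoms run in the order C4, N9, C6, C5, the methylene carbon and the quaternary carbon. C4 now has three neighbours: N9, its methyl carbon and the quaternary carbon. C5 also has three: C6, its hydrogen and the methylene carbon. The quaternary carbon keeps its ethoxy group and its methyl group and stands between C4 and the methylene carbon.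

As drawn, this reaction is a retro-Diels-Alder loss of dinitrogen from the bicyclic adduct of an azine and an alkene; a card of that class is counted over 40 such reactions that we have computed ourselves, each with a path that joins its two ends; all of them start from the adduct of a 1,2,4-triazine and a 1,1-disubstituted alkene. At ωB97M-V/def2-TZVP//B3LYP-D3(BJ)/def2-SVP in the gas phase, all energies are electronic; a barrier counts from the minimum at the reactant end of the path. From 9.3 kcal/mol to 11.2 kcal/mol run the middle eight tenths of the card's barriers; the median of all is 10.2 kcal/mol. How far such an estimate carries, the members show: left out in turn and given the median of the others, they are missed by 0.7 kcal/mol on the mean; for 100% of them the estimate lies within two kcal/mol. Left out in its turn, this reaction is given 10.3 kcal/mol. Its calculated barrier is 9.5 kcal/mol. This barrier lies inside the span in which eight of ten of the card's barriers lie. The estimate missed by 0.8 kcal/mol, too high; that is about as large as the card's mean error of 0.7 kcal/mol. At the saddle point, for C4-N2 eight of ten of the card's reactions have 1.80 Å to 1.87 Å, the card estimates 1.82 Å, and the calculation gives 1.79 Å; for N1-C5 eight of ten of the card's reactions have 1.77 Å to 1.84 Å, the card estimates 1.82 Å, and the calculation gives 1.84 Å. As judged by how far its bonds have changed, the saddle point is early.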